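How high is the barrier for `O=C[C:3]([CH:5]=[CH2:6])=[CH2:4].Fc1cc(F)cc(C[CH:1]=[O:8])c1>>O=C[C:3]1=[CH:5][CH2:6][O:8][C@@H:1](Cc2cc(F)cc(F)c2)[CH2:4]1`, and what does the transition state look like?

The forecaster thought that the carbonyl group would come to this step essentially unactivated, since a methylene would insulate the difluorobenzyl ring from it. Before we follow that thought any further, let us settle what we are looking at.

As drawn, from left to right, this step is a hetero-Diels-Alder reaction of a diene with a heterodienophile.

Partner A is `[CH2:6]=[CH:5][C:3](=[CH2:4])C=O`, which bears C3, C4, C5 and C6, and partner B is `[O:8]=[CH:1]Cc1cc(F)cc(F)c1`, which bears C1 and O8.

Read the drawing atom by atom. C3 carries the formyl group and is doubly bonded to C4. C3 is also joined to C5, and C5 is doubly bonded to C6. C4 and C6 are therefore the two methylene ends of the diene. C1 is the aldehyde carbon, doubly bonded to O8, and a methylene links it to the difluorophenyl ring. C4-C1 forms and C6-O8 forms, so a six-membered ring closes with one oxygen in it. C3-C5 rises to a double bond, while C1-O8, C4-C3 and C5-C6 each drop to a single bond. The formyl group stays on C3 throughout.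

Now back to the forecaster, who had only these drawings to work from. The forecaster reasoned that the formyl group on C3 would make the diene electron-poor. It concluded that neither partner would be a strong donor and that the electronic match would be mediocre. It thought the carbonyl pi bond would be strong, and that the oxygen end would bond to carbon reluctantly. The forecaster assumed that no acid would be there to activate the carbonyl. It inferred its figure for the barrier from these points.

The lengths came next in its reasoning. The forecaster expected C4-C1 to be the more developed of the two new bonds at the saddle point, since carbon-carbon overlap should build readily and C1 should be the electrophilic site. The forecaster expected C6-O8 to be the longer contact. It thought the formyl group would pull density away from C4, and that this would narrow the gap between the two contacts without reversing it. Finally, the forecaster judged that a barrier of that kind and a moderately exothermic product would make the transition state central.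

Keep those lines in mind, and let us go through the computed path one item at a time. The path has a single stage.

Take the new carbon-carbon bond and read it from the finished ring backwards: the path ends with a C4-C1 distance of 1.53 Å at the product end of the path, and the saddle point has a C4-C1 distance of 2.01 Å at the transition state. The forecast of 2.10 Å for C4-C1 turned out 0.09 Å too long, which counts as a hit.

The carbon-oxygen contact gets the same treatment: the path ends with a C6-O8 distance of 1.41 Å at the product end of the path, and the saddle point has a C6-O8 distance of 2.09 Å at the transition state. The forecast of 2.30 Å for C6-O8 turned out 0.21 Å too long.

Distances are one measure of a bond, and electrons give us another. By bond order is meant the Wiberg bond order in the IAO basis, by charge the IAO charge, at B3LYP-D3(BJ)/def2-SVP. The two new contacts carry a bond order of 0.48 for C4-C1 at the transition state and a bond order of 0.33 for C6-O8. Within the old framework of partner A, the same structure has a bond order of 1.35 for C3-C5, a bond order of 1.35 for C4-C3 and a bond order of 1.51 for C5-C6. The carbonyl of partner B stands at a bond order of 1.44 for C1-O8.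

You also asked about the look of the transition state, so put those orders on a common scale. C4-C1 stands at 49% of its change in bond order, and C6-O8 stands at 33% of its change in bond order. The two forming bonds have made 41% of their change in bond order on average. At the transition state, C4-C1 is further along than C6-O8. The blind forecast that the transition state would be central holds: the transition state is central.

Next, follow the electrons between the molecules. Partner A has given up 0.17 e of charge at the transition state, and partner B has taken up 0.17 e of charge at the transition state. For the frontier orbitals of the separate molecules, the gap from the HOMO of partner A to the LUMO of partner B at B3LYP-D3(BJ)/def2-SVP, 5.9 eV, is larger than the gap from the HOMO of partner B to the LUMO of partner A at B3LYP-D3(BJ)/def2-SVP, 4.7 eV.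

That brings us to the energies. What follows is electronic energy at M06-2X/def2-TZVP on geometries from B3LYP-D3(BJ)/def2-SVP in the gas phase, with each barrier counted from the separated molecules, wherever nothing else is named. Over the whole step the calculation gives a -34.0 kcal/mol reaction energy at M06-2X/def2-TZVP//B3LYP-D3(BJ)/def2-SVP in the gas phase, in electronic energy, between the separate, relaxed molecules of the two sides.

On the way there, the partners must change shape, and the electronic distortion energy of partner A at B3LYP-D3(BJ)/def2-SVP in the gas phase, 25.4 kcal/mol, is larger than that of partner B, 14.7 kcal/mol. Against that cost stands an electronic interaction energy of -25.4 kcal/mol between the two distorted partners at the transition state at B3LYP-D3(BJ)/def2-SVP in the gas phase.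

Now for your main question, the climb itself. A preliminary figure is a barrier of 14.8 kcal/mol at B3LYP-D3(BJ)/def2-SVP in the gas phase, in electronic energy, above the separated molecules. The figure to take away is a barrier of 21.5 kcal/mol at M06-2X/def2-TZVP//B3LYP-D3(BJ)/def2-SVP in the gas phase, in electronic energy, above the separated molecules. The blind forecast of 27.0 kcal/mol for the barrier in electronic energy above the separated molecules at M06-2X/def2-TZVP//B3LYP-D3(BJ)/def2-SVP in the gas phase turned out 5.5 kcal/mol too high.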